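Here on the board we have the step as drawn: `Clc1ccc([N:5]=[N+:3]=[N-:1])cc1.CC(C)[C:9]#[C:8]C>>CC(C)[c:9]1[n:1][n:3][n:5](-c2ccc(Cl)cc2)[c:8]1C`. The forecaster reasoned that a triple bond carrying only a methyl on C8 and an isopropyl on C9 would react sluggishly. As drawn, from left to right, this step is a 1,3-dipolar cycloaddition of an azide to an alkyne. Partner A is `[N-:1]=[N+:3]=[N:5]c1ccc(Cl)cc1`, which bears N1, N3 and N5, and partner B is `C[C:8]#[C:9]C(C)C`, which bears C8 and C9.

Let us read the drawing slowly. N5 carries the para-chlorophenyl ring, N3 stands in the middle of the azide chain, and N1 is its terminal nitrogen. Two new bonds must form, N5-C8 and N1-C9, and they close a five-membered ring that holds all three nitrogens and both alkyne carbons. The drawing also tells us which end meets which: N1 goes to the isopropyl-bearing C9, and N5 goes to the methyl-bearing C8. C8 keeps its methyl group and C9 keeps its isopropyl group, so the product ring carries the aryl ring on N5 beside the methyl-bearing carbon.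

With that in front of us, we come back to the forecaster. The forecaster expected partner B to be neither activated nor strongly polarized. It reasoned that partner B would need a greater climb than an alkyne bearing an electron-withdrawing group. It thought that the para-chlorophenyl group on N5 would lower the barrier only slightly. The forecaster pictured both forming bonds as long at the transition state. It mistook N1 for the more nucleophilic end of partner A, which in an azide is the substituted nitrogen, and so argued that N1-C9 should be a little shorter than N5-C8. The forecaster concluded that a geometry still close to the separated molecules would put the transition state early on the path.

Now we turn to the calculation. Its saddle point carries a single imaginary frequency of 356i cm-1, and along the path the bonds change in one stage. Take the new bond at the aryl-bearing nitrogen to start with. The optimised structure has an N5-C8 distance of 2.32 Å at the transition state. The forecast of 2.27 Å for N5-C8 proved 0.05 Å too short, which counts as a hit. The other new bond comes next, and here the same structure has an N1-C9 distance of 2.09 Å. The forecast of 2.18 Å for N1-C9 proved 0.09 Å too long, which counts as a hit. For comparison, the finished ring has an N5-C8 distance of 1.37 Å at the product end of the path and an N1-C9 distance of 1.37 Å.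

We want a second ruler beside the distances. By bond order is meant the Wiberg bond order in the IAO basis, by charge the IAO charge, at B3LYP-D3(BJ)/def2-SVP. On that ruler the saddle point shows N5-C8 with a bond order of 0.22 at the transition state and N1-C9 with a bond order of 0.33. For the bonds already present, the same point shows N5-N3 with a bond order of 1.41, N3-N1 with a bond order of 2.10 and C8-C9 with a bond order of 2.46. Against the whole change along the path, N5-C8 stands at 18% of its change in bond order, and N1-C9 stands at 25% of its change in bond order. Here the two forming bonds have made 22% of their change in bond order on average, with a synchronicity of 0.85 at the transition state. The blind forecast that the transition state would be early holds: the saddle point is early.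

The motion over the saddle point can be split between the same two bonds. N5-C8 makes up 30% of the stretching of the two forming bonds in the imaginary mode, and N1-C9 makes up 70% of the stretching of the two forming bonds in the imaginary mode.

Now the frontier orbitals of the two partners. We set the HOMO of partner B at -6.8 eV at B3LYP-D3(BJ)/def2-SVP beside the LUMO of partner A at -1.3 eV at B3LYP-D3(BJ)/def2-SVP. The reverse pairing has the HOMO of partner A at -6.4 eV at B3LYP-D3(BJ)/def2-SVP and the LUMO of partner B at 1.2 eV at B3LYP-D3(BJ)/def2-SVP. The gap from the HOMO of partner B to the LUMO of partner A at B3LYP-D3(BJ)/def2-SVP, 5.4 eV, is smaller than the gap from the HOMO of partner A to the LUMO of partner B at B3LYP-D3(BJ)/def2-SVP, 7.6 eV. And the charge on each partner? Partner A has taken up 0.09 e of charge at the transition state, and partner B has given up 0.09 e of charge at the transition state.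

Let us go atom by atom through the four ends of the new bonds, each time from the reactant end of the path to the transition state. For the aryl-bearing nitrogen we write N5 with a charge of -0.25 e at the reactant end of the path, then N5 with a charge of -0.20 e at the transition state. For the terminal nitrogen the board gets N1 with a charge of -0.17 e at the reactant end of the path, then N1 with a charge of -0.15 e at the transition state. Beside them goes the methyl-bearing carbon, with C8 with a charge of -0.07 e at the reactant end of the path, then C8 with a charge of -0.01 e at the transition state. The isopropyl-bearing carbon has C9 with a charge of -0.08 e at the reactant end of the path, then C9 with a charge of -0.06 e at the transition state.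

The remaining question is the height of the climb. What follows is electronic energy at ωB97M-V/def2-TZVP on geometries from B3LYP-D3(BJ)/def2-SVP in the gas phase, with each barrier counted from the separated molecules, wherever nothing else is named. On the way to the saddle point, the 19.9 kcal/mol of electronic energy to distort partner A, the 9.8 kcal/mol of electronic energy to distort partner B and the electronic interaction energy of -15.6 kcal/mol between them add up to the barrier of 14.1 kcal/mol in electronic energy above the separated molecules at B3LYP-D3(BJ)/def2-SVP in the gas phase. Over the whole step we have a reaction energy of -70.3 kcal/mol between the separate, relaxed molecules of the two sides, in electronic energy at ωB97M-V/def2-TZVP//B3LYP-D3(BJ)/def2-SVP in the gas phase. For the climb itself, the calculation gives a 20.1 kcal/mol barrier above the separated molecules, in electronic energy at ωB97M-V/def2-TZVP//B3LYP-D3(BJ)/def2-SVP in the gas phase. The blind forecast of 26.0 kcal/mol for the barrier in electronic energy above the separated molecules at ωB97M-V/def2-TZVP//B3LYP-D3(BJ)/def2-SVP in the gas phase proved 5.9 kcal/mol too high.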